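The question asks how high the barrier of this step stands and what that height means once the kind of energy is named. In `COC(=O)[N:6]=[N+:8]=[N-:9].CCOC[C:7]#[CH:2]>>CCOC[c:7]1[n:6](C(=O)OC)[n:8][n:9][cH:2]1`, the ester group sits on N6 at one end of the azide, and N9 stands at the free end. On the alkyne, C7 bears the methylene of the ether chain and C2 bears a hydrogen. As drawn, from left to right, this step is a 1,3-dipolar cycloaddition of an azide to an alkyne. Two bonds form, N6-C7 and N9-C2. The product holds a ring of five atoms.

From these structures the forecaster reasoned that the ester group on N6 would make the azide a better electrophilic partner. The forecaster expected the bending of both linear partners to cost distortion energy. It also expected a slight penalty from the alkyl-bearing C7 standing next to the ester-bearing N6. For the reaction energy, the forecaster reasoned that two new sigma bonds in place of two pi bonds would make the step strongly exothermic. It expected the ester on the nitrogen to reduce that gain slightly.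

Throughout, unless the sentence names something else, read every energy as electronic energy at ωB97M-V/def2-TZVP on geometries from B3LYP-D3(BJ)/def2-SVP in the gas phase and every barrier as measured from the separated molecules. The saddle point lies at a barrier of 20.9 kcal/mol above the separated molecules, in electronic energy at ωB97M-V/def2-TZVP//B3LYP-D3(BJ)/def2-SVP in the gas phase. As to that height, the blind forecast of 24.0 kcal/mol for the barrier in electronic energy above the separated molecules at ωB97M-V/def2-TZVP//B3LYP-D3(BJ)/def2-SVP in the gas phase came out 3.1 kcal/mol too high.

The bare electronic energy is only the first kind. Including the vibrational ground state yields a barrier of 21.4 kcal/mol above the separated molecules, in electronic energy with zero-point energy at ωB97M-V/def2-TZVP//B3LYP-D3(BJ)/def2-SVP in the gas phase. Enthalpy comes next, with a barrier of 21.1 kcal/mol above the separated molecules, in enthalpy at ωB97M-V/def2-TZVP//B3LYP-D3(BJ)/def2-SVP in the gas phase. In free energy the saddle point stands at a barrier of 32.9 kcal/mol above the separated molecules, in free energy (harmonic, 1 atm) at ωB97M-V/def2-TZVP//B3LYP-D3(BJ)/def2-SVP in the gas phase. Going from electronic energy to free energy (harmonic, 1 atm) at B3LYP-D3(BJ)/def2-SVP in the gas phase raises the barrier, counted from the separated molecules, by 12.0 kcal/mol.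

The soft vibrations can be handled in another way. The treatment of low modes after Grimme gives each vibration an entropy between that of a harmonic oscillator and that of a free rotor, closer to the rotor the softer the vibration, while zero-point energy and enthalpy stay harmonic. With that treatment the saddle point stands at a barrier of 34.5 kcal/mol above the separated molecules, in free energy (low modes after Grimme, 1 atm) at ωB97M-V/def2-TZVP//B3LYP-D3(BJ)/def2-SVP in the gas phase.

The standard state remains to be varied. The harmonic treatment then gives a barrier of 31.0 kcal/mol above the separated molecules, in free energy (harmonic, 1 M) at ωB97M-V/def2-TZVP//B3LYP-D3(BJ)/def2-SVP in the gas phase. The Grimme treatment in that standard state gives a barrier of 32.6 kcal/mol above the separated molecules, in free energy (low modes after Grimme, 1 M) at ωB97M-V/def2-TZVP//B3LYP-D3(BJ)/def2-SVP in the gas phase.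

That leaves the product side of the path. The step ends with a reaction energy of -64.5 kcal/mol between the minima at the two ends of the path, in electronic energy at ωB97M-V/def2-TZVP//B3LYP-D3(BJ)/def2-SVP in the gas phase. The calculation also yields a reaction energy of -63.6 kcal/mol between the minima at the two ends of the path, in electronic energy at B3LYP-D3(BJ)/def2-SVP in the gas phase. Separation of the partners yields a reaction energy of -66.2 kcal/mol between the separate, relaxed molecules of the two sides, in electronic energy at ωB97M-V/def2-TZVP//B3LYP-D3(BJ)/def2-SVP in the gas phase. The blind forecast of -54.0 kcal/mol for the reaction energy in electronic energy between the separate, relaxed molecules of the two sides at ωB97M-V/def2-TZVP//B3LYP-D3(BJ)/def2-SVP in the gas phase came out 12.2 kcal/mol too high.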